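`Brc1ccc([C:3]([CH:1]=[C:7]=[O:2])=[O:8])cc1.C[C:10]#[CH:6]`

Let us start with what the drawing gives us. In the first partner, C3 carries a bromophenyl ring and a double bond to O8. Next to C3 stands C1, a carbon with one hydrogen, and C1 is doubly bonded to C7, which is doubly bonded to O2. In the second partner, C10 carries a methyl group and is triply bonded to C6, which carries a hydrogen. We write the whole step on the board: `Brc1ccc([C:3]([CH:1]=[C:7]=[O:2])=[O:8])cc1.C[C:10]#[CH:6]>>C[c:10]1[c:7](=[O:2])[cH:1][c:3](-c2ccc(Br)cc2)[o:8][cH:6]1`. The step drawn here, read from left to right, is a [4+2] cycloaddition of an alpha-oxoketene with an alkyne to a 4H-pyran-4-one.

Two bonds form, O8-C6 and C7-C10. Reading the drawn structures, C3-C1 rises to a double bond, while O8-C3 and C1-C7 each drop to a single bond. The triple bond C6-C10 becomes a double bond. The product as drawn holds a six-membered ring. The methyl group stays on C10, and the bromophenyl ring stays on C3.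

What would one expect from these structures alone? The forecaster reasoned that C7 was strongly electrophilic. It reasoned that the methyl group on C10 would help the alkyne attack C7, which is probably mistaken for the drawn step, since the methyl favours attack through C6 rather than C10. It thought that O8 could close the ring only once charge had built up on the alkyne. From this the forecaster concluded that C7-C10 would change before O8-C6. The forecaster pictured one transition state and a path in two stages: carbon-carbon bond formation, then ring closure through O8. It expected the transition state to be central. The forecaster thought the alkyne a poor partner for this addition. It reasoned that the bromophenyl group on C3 would give the barrier no real help.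

Now we need numbers, and two conventions go on the board. Barriers are counted from the complex of the two partners; unless something else is named they are given in electronic energy, in the gas phase, at B3LYP-D3(BJ)/def2-SVP. Also, by bond order is meant the Wiberg bond order in the IAO basis.

Where does the transition state lie? The transition state comes at 34% of the stretch of the path in which the bonds change. Let us look at O8-C6 and C7-C10 at that spot, where at 34% of the stretch of the path in which the bonds change the electronic energy at B3LYP-D3(BJ)/def2-SVP in the gas phase is 21.2 kcal/mol above the complex of the two partners, with O8-C6 at 2.19 Å (bond order 0.19), C7-C10 at 2.09 Å (0.33). On the position of the saddle point, the blind forecast that the transition state would be central does not hold: judged by how far the bond changes have come at the transition state, 24% on average (under 40% early, over 60% late), the transition state is early; the per cent of the stretch says where it lies on the way, which is another measure.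

How high is the climb? The calculation gives a barrier in electronic energy above the complex of the two partners at ωB97M-V/def2-TZVP//B3LYP-D3(BJ)/def2-SVP in the gas phase that comes to 27.7 kcal/mol. Next to that stands a barrier in electronic energy above the complex of the two partners at B3LYP-D3(BJ)/def2-SVP in the gas phase that comes to 21.2 kcal/mol. The blind forecast of 26.0 kcal/mol for the barrier in electronic energy above the complex of the two partners at B3LYP-D3(BJ)/def2-SVP in the gas phase was 4.8 kcal/mol too high.

Do the two new bonds change in sequence? The blind forecast that C7-C10 would change before O8-C6 along the path has the numbers leaning in its favour: at the transition state they put C7-C10 ahead, though not by enough on every measure for a firm call. The forecast that the path would run in two stages does not hold: along the path the bonds change in one stage.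

At a point beyond the saddle, O8-C6 and C7-C10 are the bonds to look at. At 98% of the stretch of the path in which the bonds change the electronic energy at B3LYP-D3(BJ)/def2-SVP in the gas phase is 34.2 kcal/mol below the complex of the two partners, with O8-C6 at 1.48 Å (bond order 0.99), C7-C10 at 1.51 Å (1.00). The point at 98% of that stretch is not the path's end: its energy stands 23.3 kcal/mol above the minimum at the product end of the path. The step has a reaction energy in electronic energy between the minima at the two ends of the path at B3LYP-D3(BJ)/def2-SVP in the gas phase that comes to -57.5 kcal/mol.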